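The forecaster thought at once of the three nitrogen atoms in the six-membered ring. The step in question runs as `c1ccc(-[c:4]2[n:1][cH:2][cH:7][n:3][n:6]2)cc1.C[Se][CH:11]=[CH2:10]>>C[Se][C@@H:11]1[C@H:7]2[CH:2]=[N:1][C@:4](c3ccccc3)([N:6]=[N:3]2)[CH2:10]1`. The step drawn here, read from left to right, is a Diels-Alder reaction of an azine with an alkene. Partner A is `c1ccc(-[c:4]2[n:1][cH:2][cH:7][n:3][n:6]2)cc1`, which bears N1, C2, N3, C4, N6 and C7, and partner B is `[CH2:10]=[CH:11][Se]C`, which bears C10 and C11. What can be read off before any calculation? In partner A the phenyl group stands on C4, between N1 and N6, and C7 lies between C2 and N3. In partner B the selenium stands on C11, and C10 is the methylene end. Two bonds form, C4-C10 and C7-C11.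

What could somebody with the structures alone make of this? The forecaster reasoned that the ring nitrogens would pull density out of the ring carbons. It reasoned that the selenium lone pair would push density into C10. The forecaster judged C4 the most electrophilic ring carbon because two nitrogens flanked it. It expected C4-C10 to be clearly the shorter new bond at the transition state, and it expected the electronic bias to outweigh the phenyl group on C4. The forecaster reasoned that C11 would be the less nucleophilic end and that C7-C11 would stay long. The forecaster thought that the alkene would be a moderate donor at best and that disturbing the ring would have to be paid for at the transition state. The forecaster guessed a figure for the barrier above the complex of the partners, and a length for each new bond. It concluded that the transition state would be central, with one bond advanced, the other loose and the ring partly changed.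

How long are the forming bonds at the saddle point? The optimised structure has C4-C10 at 2.06 Å at the transition state. The forecast of 2.15 Å for C4-C10 is 0.09 Å longer than the calculated value and counts as a hit. Across the ring stands C7-C11 at 2.13 Å. The forecast of 2.42 Å for C7-C11 is 0.29 Å longer than the calculated value. C7-C11 at the transition state, 2.13 Å, is longer than C4-C10, 2.06 Å. What do the finished bonds measure? The path ends with C4-C10 at 1.57 Å at the product end of the path and C7-C11 at 1.57 Å.

Lengths alone leave open how much bonding is present. The charges are IAO charges and the bond orders are of Wiberg's kind, in the IAO basis. On that measure the transition state shows C4-C10 with a bond order of 0.45 at the transition state and C7-C11 with a bond order of 0.41. The bond order of C4-C10 at the transition state, 0.45, and that of C7-C11, 0.41, are about the same. What of the bonds that were there from the start? The ring of partner A shows N6-N3 with a bond order of 1.66 at the transition state and N1-C2 with a bond order of 1.65. Its other ring bonds appear as C4-N6 with a bond order of 1.15, N3-C7 with a bond order of 1.21 and C4-N1 with a bond order of 1.19, along with C2-C7, which like them goes from aromatic to single over the step. Partner B has C10-C11 with a bond order of 1.41. How far along does that put the new bonds? C4-C10 stands at 48% of its change in bond order, and C7-C11 stands at 44% of its change in bond order. The two forming bonds have made 46% of their change in bond order on average, with a synchronicity of 0.95 at the transition state. The blind forecast that the transition state would be central holds: the transition state is central. Does anything stop along the way? Along the path the bonds change in one stage.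

What does the climb cost? What follows is electronic energy at B3LYP-D3(BJ)/def2-SVP in the gas phase wherever nothing else is named, with each barrier counted from the complex of the two partners. What must each partner pay to take on its geometry at the saddle point? The electronic distortion energy of partner A at B3LYP-D3(BJ)/def2-SVP in the gas phase, 25.7 kcal/mol, is larger than that of partner B, 14.5 kcal/mol. Against that cost stands an electronic interaction energy of -22.2 kcal/mol between the two distorted partners at the transition state at B3LYP-D3(BJ)/def2-SVP in the gas phase. Across the whole step the calculation gives a -1.2 kcal/mol reaction energy in electronic energy between the minima at the two ends of the path at B3LYP-D3(BJ)/def2-SVP in the gas phase. One height remains to be stated. For the saddle point the calculation puts forward a barrier in electronic energy above the complex of the two partners at B3LYP-D3(BJ)/def2-SVP in the gas phase that comes to 26.7 kcal/mol. The blind forecast of 20.0 kcal/mol for the barrier in electronic energy above the complex of the two partners at B3LYP-D3(BJ)/def2-SVP in the gas phase lies 6.7 kcal/mol under the calculated value. This step's reaction energy is better taken from ωB97M-V/def2-TZVP, which on the same geometries gives -8.8 kcal/mol.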